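What could the forecaster see? The forecaster saw the two structures, the bonds that change, the level, the medium and what was asked. It saw no number from the calculation.

The step as drawn runs `O=[N+]([O-])c1ccc([N:5]=[N+:3]=[N-:2])cc1.N#C[C:7]#[C:4]C#N>>N#C[c:7]1[n:5](-c2ccc([N+](=O)[O-])cc2)[n:3][n:2][c:4]1C#N`. As drawn, from left to right, this step is a 1,3-dipolar cycloaddition of an azide to an alkyne. Partner A is `[N-:2]=[N+:3]=[N:5]c1ccc([N+](=O)[O-])cc1`, which bears N2, N3 and N5, and partner B is `N#C[C:7]#[C:4]C#N`, which bears C4 and C7. N5 carries the benzene ring with the nitro group, and C4 and C7 each carry a cyano group. Two bonds form, N5-C7 and N2-C4. The product has a five-membered ring of two carbons and three nitrogens.

How high would the barrier be? The forecaster reasoned that the two cyano groups would leave the alkyne with a very low empty orbital. It expected the main interaction to run from the filled azide orbital into that empty orbital. The forecaster thought the nitrophenyl group would pull density out of the azide and counteract its donor ability. It judged that the barrier should come from the balance of these two effects, with the strong activation of the alkyne keeping it within reach.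

How would the two forming bonds compare? The forecaster mistook the terminal nitrogen N2 for the more nucleophilic end of the dipole, with the largest coefficient in the filled orbital; in an azide that end is the substituted nitrogen, here N5. On that mistaken premise it thought N5 more electron-deficient, and it also thought N5 more encumbered by its aryl group. The forecaster concluded that N2-C4 would be the shorter bond at the transition state and that N5-C7 would be the longer one.

Where on the path would the transition state lie? The forecaster reasoned that the large drive toward the ring product would pull the transition state toward the reactant side, and it concluded that long forming bonds would go with an early transition state.

How much energy lies between the two ends, and how high is the climb? Unless something else is named, barriers are counted from the separated molecules and given in electronic energy, in the gas phase, at ωB97M-V/def2-TZVP//B3LYP-D3(BJ)/def2-SVP. For the step as a whole the calculation finds a reaction energy that comes to -68.0 kcal/mol between the separate, relaxed molecules of the two sides, in electronic energy at ωB97M-V/def2-TZVP//B3LYP-D3(BJ)/def2-SVP in the gas phase. The computed climb is a barrier that comes to 18.4 kcal/mol above the separated molecules, in electronic energy at ωB97M-V/def2-TZVP//B3LYP-D3(BJ)/def2-SVP in the gas phase. The blind forecast of 14.0 kcal/mol for the barrier in electronic energy above the separated molecules at ωB97M-V/def2-TZVP//B3LYP-D3(BJ)/def2-SVP in the gas phase lies 4.4 kcal/mol under the calculated value.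

What motion carries the molecules across the saddle point? The optimised saddle point has a single imaginary frequency of 403i cm-1. N5-C7 makes up 37% of the stretching of the two forming bonds in the imaginary mode, and N2-C4 makes up 63% of the stretching of the two forming bonds in the imaginary mode.

How long are the forming bonds at that point? The optimised structure has N5-C7 at 2.14 Å at the transition state. The forecast of 2.32 Å for N5-C7 is 0.18 Å longer than the calculated value. The other forming bond stands in the calculation as N2-C4 at 2.14 Å. The forecast of 2.20 Å for N2-C4 is 0.06 Å longer than the calculated value and counts as a hit. The product structure has N5-C7 at 1.37 Å at the product end of the path and N2-C4 at 1.36 Å.

The remaining question is the look of the transition state. The bond orders are of Wiberg's kind, in the IAO basis and the charges are IAO charges, at B3LYP-D3(BJ)/def2-SVP. At the saddle point the calculation has N5-C7 with a bond order of 0.29 at the transition state and N2-C4 with a bond order of 0.31. Two further bonds stand beside them: N3-N2 with a bond order of 2.15 and C7-C4 with a bond order of 2.22. Between the partners, partner A has given up 0.13 e of charge at the transition state, and partner B has taken up 0.13 e of charge at the transition state. Over the whole path, along the path the bonds change in one stage. N5-C7 stands at 24% of its change in bond order at the transition state, and N2-C4 stands at 23% of its change in bond order. N5-C7 and N2-C4 are about equally far along at the transition state. On average the two forming bonds stand at 24% of their change in bond order at the transition state. The blind forecast that the transition state would be early holds: the transition state is early.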